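What bonds have to be made and broken in the step `C[Si](C)(C)[c:4]1c(=O)o[cH:9][cH:1][cH:5]1.[CH:6]#[CH:2]>>C[Si](C)(C)[C@:4]12C(=O)O[C@H:9]([CH:1]=[CH:5]1)[CH:2]=[CH:6]2`, and what barrier does the calculation give for it? As drawn, from left to right, this step is a Diels-Alder reaction of a 2-pyrone with an alkyne.

Two bonds have to be made, C4-C6 and C9-C2. No bond breaks outright, and four others change their order. The pyrone `C[Si](C)(C)[c:4]1[cH:5][cH:1][cH:9]oc1=O` is a six-membered ring that runs from C4 through the carbonyl carbon, the ring oxygen, C9, C1 and C5 back to C4. As drawn, C4-C5 and C1-C9 are its two carbon-carbon double bonds, and C5-C1 is the single bond between them. C4 carries the trimethylsilyl group, has no hydrogen and is bonded to the carbonyl carbon. C9 carries one hydrogen and is bonded to the ring oxygen. C1 and C5 each carry one hydrogen. The partner `[CH:6]#[CH:2]` is ethyne: C6 and C2 are joined by a triple bond, and each carries one hydrogen and no other group.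

C4 and C9 are the two ends of the carbon chain C4, C5, C1, C9. C4 bonds to C6, and C9 bonds to C2. Within that chain, C5-C1 rises to a double bond, while C4-C5 drops to a single bond and C1-C9 drops to a single bond. C6-C2 drops to a double bond.

In the product `C[Si](C)(C)[C@:4]12[CH:5]=[CH:1][C@H:9]([CH:2]=[CH:6]1)OC2=O`, C4 and C9 are joined by three two-atom bridges: C5 and C1, C6 and C2, and the carbonyl carbon and ring oxygen. C4 now bears the trimethylsilyl group and three ring carbons, and C9 bears its hydrogen, the ring oxygen and two ring carbons.

Both barriers are electronic energies in the gas phase, counted from the separated molecules, on geometries from B3LYP-D3(BJ)/def2-SVP. Between B3LYP/def2-SVP and B3LYP-D3(BJ)/def2-SVP this step's barrier moves by -8.5 kcal/mol: from 27.9 kcal/mol to 19.4 kcal/mol. The class's own record, 77 steps computed alike: a median move of -10.0 kcal/mol, eight of ten from -11.0 kcal/mol to -8.9 kcal/mol: this step lies over the upper end of that span. What to allow for on a next step of this class computed alike: 1.1 kcal/mol around the barrier at B3LYP/def2-SVP with the class's median added, as in eight of ten or more of these steps. This step's own sum, 17.9 kcal/mol, misses its barrier at B3LYP-D3(BJ)/def2-SVP by 1.5 kcal/mol: more than the allowance; taken as it is, the barrier at B3LYP/def2-SVP misses that at B3LYP-D3(BJ)/def2-SVP by 8.5 kcal/mol; this step is itself among the 77 steps counted.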